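`C[C@]1(C=O)[NH:8][CH2:6]1`

Reading the drawing: the reacting atoms are N8 and C6, neighbours in a three-membered ring, and the third ring atom, an unlabelled quaternary carbon, carries a methyl group and a formyl group: `C[C@]1(C=O)[NH:8][CH2:6]1>>C[C@]1(C=O)[NH2+:8][CH-:6]1`. In this step, as in every member of its class, a hydrogen-nitrogen bond forms and a carbon-hydrogen bond breaks; the members are steps that start from one molecule, all from two public data sets and recomputed here. For the class it counts which bonds change and which of them share an atom, nothing else in the molecule; no member has more than 9 non-hydrogen atoms.

The reactant is a neutral three-membered ring of one nitrogen and two carbons. N8 bears one hydrogen and is bonded to C6 and to the quaternary carbon. C6 is a methylene carbon, bonded to N8 and to the quaternary carbon, and one of its two hydrogens is H6. The quaternary carbon is a stereocentre and a direct neighbour of both reacting atoms, which puts the formyl group's carbon two bonds from N8 and two bonds from C6. H6 is the only atom that changes partners, and its two partners are bonded to each other: C6-H6 breaks and N8-H6 forms. In the product, the new bond is N8-H6. N8 now bears two hydrogens and a formal positive charge, while C6 bears one hydrogen and a formal negative charge, and the two formal charges sit on adjacent ring atoms in a molecule that is neutral overall.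

The geometries come from B3LYP-D3(BJ)/def2-SVP; the barriers, electronic energies in the gas phase, count from the minimum at the reactant end of the path. This step's barrier is 69.3 kcal/mol at M06-2X/def2-TZVP and 67.2 kcal/mol at ωB97M-V/def2-TZVP: it moves by -2.1 kcal/mol. Of its class 223 steps are computed alike: for them that move has a median of -1.2 kcal/mol, and eight of ten lie between -2.5 kcal/mol and 0.0 kcal/mol: this step lies inside that span. Here the allowance outweighs the class's median move, -1.2 kcal/mol; what carries over to a next step computed alike is the barrier at M06-2X/def2-TZVP plus the class's median, with an allowance of 1.3 kcal/mol, as an estimate of the barrier at ωB97M-V/def2-TZVP: eight of ten or more of the counted steps lay inside. With nothing added this step's barriers at M06-2X/def2-TZVP and at ωB97M-V/def2-TZVP lie 2.1 kcal/mol apart; the class's median added gives a sum of 68.1 kcal/mol, 0.9 kcal/mol away: within the allowance. This step is one of the 223 steps counted.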